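Which bonds have to be made and broken in `CC(=O)c1cc[n:3]cc1.C[C:6](=[O:1])[O:7][OH:2]>>CC(=O)c1cc[n+:3]([O-:2])cc1.C[C:6]([OH:1])=[O:7]`, and what sits at the reacting atoms?

As drawn, from left to right, this step is an oxidation of a pyridine at nitrogen to its N-oxide by a peracid.

N3-O2 and H2-O1 have to be made; O2-H2 and O2-O7 have to be broken. The pyridine is a six-membered ring with N3 as its one nitrogen. N3 is bonded to two ring carbons and bears no hydrogen, and an acetyl group stands on the ring carbon opposite N3. The peracid is peracetic acid: C6 bears a methyl group, a double bond to O1 and a single bond to O7, with O7 bonded to O2 and O2 bonded to H2. O2 passes from O7 to N3, and H2 passes from O2 to O1. In the drawn product N3 carries a formal positive charge and O2, bonded to N3 alone, a formal negative charge. The other product is acetic acid: C6-O1 drops to a single bond, O7-C6 rises to a double bond, and O1 bears the former H2.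

The geometries are those optimised in the gas phase, and a solvent model enters by single-point energies on them; the zero of every barrier is the separated molecules; every barrier here is an electronic energy at B3LYP-D3(BJ)/def2-SVP. For this step a barrier of 8.9 kcal/mol in a conductor-like polarizable continuum model of acetonitrile stands beside one of 10.1 kcal/mol in the SMD (solvation model based on density) continuum model of acetonitrile: the change of model shifts the barrier by +1.2 kcal/mol. Looking at all 55 counted steps of this class, the same change of model shifts the barrier by +1.4 kcal/mol in the median, and by +0.9 kcal/mol to +1.7 kcal/mol in eight of ten; this step is one of the counted; it lies within that span. Should a further step of the class come up, add 1.4 kcal/mol to the value in the conductor-like model of acetonitrile, and the result estimates that step's barrier in the SMD model of acetonitrile, in most cases within 0.5 kcal/mol (so far does the span reach from its median); the margin takes up the spread of the shift: how near a continuum model comes to a real solvent is another matter. Worked through for this step, 8.9 kcal/mol plus 1.4 kcal/mol equals 10.3 kcal/mol, while the SMD model of acetonitrile gives 10.1 kcal/mol; the gap, 0.2 kcal/mol, lies inside the margin; without the 1.4 kcal/mol of the rule the gap is 1.2 kcal/mol.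

How often such an estimate holds was counted on some computed cases of the class; for further cases it may hold less often.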